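In `CO[C:3]1=[C:6](c2ccco2)[C@H:7]2CC[C@@H:2]1[C:5]2=[O:9]>>CO[C:3]1=[CH:2]CC[CH:7]=[C:6]1c1ccco1.[C-:5]#[O+:9]`, a methoxy group sits on C3 and a furan ring, attached through a carbon next to its oxygen, sits on C6. These two carbons share the one carbon-carbon double bond outside the furan ring. The carbon ring that carries both groups has six atoms. Next to C3 stands C2 and next to C6 stands C7, and each of these two neighbours bears a single hydrogen. C2 and C7 are linked through a chain of two methylene groups, and they are also both bonded to the carbonyl carbon C5, which carries O9. The reactant is a ketone in which C5 has only C2, C7 and O9 as neighbours. In the reaction, C7-C5 and C2-C5 break, C5-O9 rises to a triple bond, and C5 leaves with O9 as carbon monoxide, drawn with a negative formal charge on C5 and a positive one on O9. The organic product is a diene. In it, C7-C6 rises to a double bond and C3-C2 rises to a double bond, with C2 and C7 each now bearing one hydrogen and one double bond, while C6-C3 drops to a single bond between the carbons that carry the methoxy group and the furan ring. For this reaction's class there is a card (the numbers of one class's reactions, counted together), made from 33 reactions that we computed ourselves; as drawn, each is a cheletropic loss of carbon monoxide from a cyclic ketone to a diene; they all start from a 7-norbornenone with groups on both carbons of the double bond; their size: 15 to 19 non-hydrogen atoms in all. The setting: electronic energy, ωB97M-V/def2-TZVP//B3LYP-D3(BJ)/def2-SVP, the gas phase; a barrier is measured from the minimum at the reactant end of the path. On the card the middle eight tenths of the barriers run from 35.6 kcal/mol to 39.3 kcal/mol, around a median of 38.1 kcal/mol. On its own members, one left out at a time, the card's estimate errs by 1.2 kcal/mol on the mean and stays within two kcal/mol for 82% of them. The other members' median gives this reaction 38.1 kcal/mol. Calculated, this reaction's barrier is 38.0 kcal/mol. Among the card's barriers this one lies inside the span that holds eight of ten. The estimate stands 0.1 kcal/mol too high, which is smaller than the 1.2 kcal/mol that the card errs by on the mean. The two breaking bonds go by length on the card: the shorter of each reaction with the shorter ones, the longer with the longer; at the saddle point, for the shorter breaking bond (C7-C5 here) the card's middle eight tenths run from 1.96 Å to 2.10 Å, the card's estimate is 2.05 Å, the calculated length 1.92 Å; for the longer breaking bond (C2-C5 here) the card's middle eight tenths run from 2.11 Å to 2.27 Å, the card's estimate is 2.15 Å, the calculated length 2.33 Å.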